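Problem. Consider the rearrangement `CNC[CH:2](C)[C:4]#[N:7]>>CNC[CH:2](C)[N+:7]#[C-:4]`, in which a cyano group bound through carbon in the reactant is bound through nitrogen in the product. How high is the barrier, and what are the C2-N7 and C2-C4 distances at the transition state? The convention for the answer is this: barriers are counted from the reactant as the data set optimised it on its own; unless something else is named they are given in electronic energy, in the gas phase, at B3LYP-D3/TZVP. The RGD1 data set gives the energies, at B3LYP-D3/TZVP; ours, on the set's geometries, are the bond orders and charges, at B3LYP-D3(BJ)/def2-SVP; the set assigned the saddle point to this reaction with a trained classifier, and it reports no path followed from it at a DFT level.

Solution. What has to be known before anything else is which bonds change, and the drawn structures answer that. In the reactant `CNC[CH:2](C)[C:4]#[N:7]` the carbon C2 carries a methyl group, a methylaminomethyl group and the cyano group, attached through C4. In the product `CNC[CH:2](C)[N+:7]#[C-:4]` the same C2 is attached to N7, and the drawn formal charges sit on N7 and C4. So C2-C4 breaks and C2-N7 forms, while the triple bond between C4 and N7 is drawn on both sides. The three reacting atoms make a ring of three at the saddle point.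

What could be said of the barrier from the structures alone? The forecaster reasoned that the product side should lie above the reactant side. It reasoned that the forward barrier would therefore be the reverse barrier plus that gap. The forecaster thought that a secondary migrating carbon should carry partial positive character more comfortably than a methyl group would, and, mistakenly, that the amine nearby could donate weakly through the chain; through that saturated chain the amine nitrogen is inductively withdrawing. The barrier was expected to come out somewhat below that of a plain methyl shift.

How do the two sides stand in energy? The calculation gives a 20.1 kcal/mol reaction energy in electronic energy at B3LYP-D3/TZVP in the gas phase (between the molecules of the two sides, each as the data set optimised it on its own). What does the way back cost? For that the calculation gives a 42.5 kcal/mol reverse barrier in electronic energy at B3LYP-D3/TZVP in the gas phase (above the product as the data set optimised it on its own). For the forward direction, which is what the problem asks, it gives a barrier in electronic energy at B3LYP-D3/TZVP in the gas phase (above the reactant as the data set optimised it on its own) that comes to 62.7 kcal/mol. On the height of the barrier: the blind forecast of 59.0 kcal/mol for the barrier in electronic energy at B3LYP-D3/TZVP in the gas phase (above the reactant as the data set optimised it on its own) came out 3.7 kcal/mol too low.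

What about the geometry? The forecaster pictured C2 bridging C4 and N7 almost symmetrically. It reasoned that the short, stiff triple bond should fix the bridging distances, with both stretched beyond normal single bonds but not severed. The forecaster expected the carbon-carbon distance to be slightly the shorter of the two, since it thought that C4 would grip C2 more tightly than N7 would.

The calculated saddle point has C2-N7 at 1.92 Å and C2-C4 at 1.93 Å at the transition state. On the forming bond: the forecast of 1.88 Å for C2-N7 came out 0.04 Å too short, which counts as a hit. On the breaking bond: the forecast of 1.84 Å for C2-C4 came out 0.09 Å too short, which counts as a hit.

How much bonding is there at these distances? A definition is needed here: bond orders are Wiberg bond orders in the IAO basis and charges are IAO charges, at B3LYP-D3(BJ)/def2-SVP on the data set's geometries. The calculation gives a C2-N7 bond order of 0.43 at the transition state and a C2-C4 bond order of 0.43. As shares of each bond's own change: C2-N7 stands at 41% of its change in bond order, and C2-C4 stands at 61% of its change in bond order. Where does that place the saddle point between the two sides? On average the two forming and breaking bonds stand at 51% of their change in bond order, and this is a central transition state.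

Does C2 carry positive charge in the bridged structure? The calculation shows C2 with a charge of 0.03 e at the transition state, beside C4 with a charge of -0.12 e and N7 with a charge of -0.24 e.

In short: a barrier of 62.7 kcal/mol in electronic energy at B3LYP-D3/TZVP in the gas phase (above the reactant as the data set optimised it on its own); C2-N7 at 1.92 Å and C2-C4 at 1.93 Å at the transition state.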